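`CCC[C:9](=O)[O:6]/[CH:7]=[CH:5]\[CH:8]=[N:1]\C>>CCC[C:9](=O)[N:1](C)/[CH:8]=[CH:5]\[CH:7]=[O:6]`

`C[Si](C)(C)C[C:9](=O)[O:6]/[CH:7]=[CH:5]\[CH:8]=[N:1]\C>>C[Si](C)(C)C[C:9](=O)[N:1](C)/[CH:8]=[CH:5]\[CH:7]=[O:6]`

One class holds both reactions shown: taken from left to right as drawn, either one is a 1,5-shift of an acyl group from oxygen to nitrogen.

The single change between the two reactions is the group on C9: a propyl group in the propyl member, a (trimethylsilyl)methyl group in the (trimethylsilyl)methyl member. On the left-hand side of each member stands an open chain in which C9 is a carbonyl carbon bonded to O6; O6 is bonded to C7, a double bond joins C7 to C5, C5 is bonded to C8, and a double bond joins C8 to N1, which bears a methyl group. On the right-hand side stands an amide whose nitrogen N1 also carries a chain ending in an aldehyde group at C7. The N1-C9 bond is new on the right-hand side, and the O6-C9 bond is gone. C8-C5 rises to a double bond, C7-O6 rises to a double bond, N1-C8 drops to a single bond, and C5-C7 drops to a single bond. On both sides the changed group is bonded directly to C9, an atom whose bonds change. In the (trimethylsilyl)methyl member, one methylene carbon separates the silicon atom from C9.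

Reactants and products keep the structures optimised at B3LYP-D3(BJ)/def2-SVP, where their harmonic frequencies are computed as well; the reaction energies compared come from the single level B3LYP-D3(BJ)/def2-SVP, for the gas phase; a reaction energy is, for both members, the difference between the reactant and the product, each at its lowest located minimum, left-hand side subtracted from right-hand side; which member has the lower, that is the more negative, reaction energy is said only for differences above 1.0 kcal/mol; the conditions behind a free energy are an ideal gas at 1 atm for each molecule, and 298.15 K. The propyl member's reaction energy in electronic energy amounts to -7.7 kcal/mol, the (trimethylsilyl)methyl member's to -6.1 kcal/mol: a difference of 1.6 kcal/mol, and the propyl member lies lower. The reaction energies in free energy are -6.2 kcal/mol (the propyl member) and -4.3 kcal/mol (the (trimethylsilyl)methyl member), so that the propyl member lies 1.9 kcal/mol lower. Subtracting the propyl member's reaction energy from the (trimethylsilyl)methyl member's gives the energy of a formal exchange: the (trimethylsilyl)methyl member's reaction forwards, the propyl member's backwards. Between electronic energy and free energy the shifts in reaction energy are +1.5 kcal/mol for the propyl member, +1.8 kcal/mol for the (trimethylsilyl)methyl member; with its sign, the difference is +1.6 kcal/mol before and +1.9 kcal/mol after the change, 0.3 kcal/mol apart. For 169 counted pairs from 148 reactions of the class, 0.6 kcal/mol is the median size of a difference's change, 1.5 kcal/mol that of a reaction energy's shift; in eight pairs out of ten the change is 1.1 kcal/mol or less; for the 108 pairs that can be ranked in electronic energy, the ranking in free energy is the same in 98, reversed in none and too close to call in 10; the pairs counted for the class include this pair. For one more pair from the class, estimate the difference in free energy by the one in electronic energy; eight times out of ten the two lie within 1.1 kcal/mol; the lower member stays the lower in 98 of 108 pairs that can be ranked; a difference changes by 0.6 kcal/mol in the median, a reaction energy on its own shifts by 1.5 kcal/mol: at least twice as much; the 1.1 kcal/mol reflects how the differences scatter, not how accurate the harmonic treatment is. Carried over unchanged, this pair's difference would be off by 0.3 kcal/mol, within the 1.1 kcal/mol allowed; the propyl member stays the lower member, in electronic energy and in free energy.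

How often such an estimate holds was counted on some computed cases of the class; for further cases it may hold less often.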